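Notes on this one: the forecaster saw the structures, the bonds that change, the level, the medium and what was asked, and it saw no number of the calculation. So start where it started, with the step as drawn: `CC(=O)[N-:1]/[N+:8](C)=[N:9]/C.C[C:6](CC#N)=[CH2:5]>>CC(=O)[N:1]1[N:8](C)[N:9](C)[C@:6](C)(CC#N)[CH2:5]1`

As drawn, from left to right, this step is a 1,3-dipolar cycloaddition of an azimine to an alkene. Partner A is `C/[N:9]=[N+:8](\C)[N-:1]C(C)=O`, which bears N1, N8 and N9, and partner B is `[CH2:5]=[C:6](C)CC#N`, which bears C5 and C6. In partner A, N1 carries the acetyl group and the formal negative charge, N8 in the middle carries a methyl and the formal positive charge, and N9 at the far end carries the other methyl. Partner B is a terminal alkene: C5 is the methylene end, and C6 carries a methyl and the cyanomethyl arm. N9-C6 and N1-C5 are the two bonds that form, and a five-membered ring of three nitrogens and two carbons closes. C6-C5 drops to a single bond, and so does N9-N8.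

The forecaster reasoned toward three things: a barrier, the lengths of the two forming bonds and the look of the transition state. The forecaster reasoned that a methylene insulated the cyano group, so the alkene should be only weakly activated. It also thought that two methyls and an acetyl would burden the dipole, and it reasoned that both points would push the barrier up. The forecaster reasoned that the acetyl group would spread the negative charge on N1, but it thought N1 would still be the more nucleophilic end. It expected N1 to reach for C5, which it judged the more accessible and, probably mistakenly, the more electrophilic carbon: the methylene end of such an alkene is usually the nucleophilic one. The forecaster expected a harder contact between N9 and C6, with a methyl on N9 and both a methyl and the cyanomethyl arm on C6. It concluded that N1-C5 should be clearly the shorter forming bond and N9-C6 the longer one at the transition state. The forecaster judged that closing this ring should be strongly exothermic, and it expected an early transition state with both forming bonds still long.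

Now the calculation, energies to begin with: barriers are counted from the separated molecules; unless something else is named they are given in electronic energy, in the gas phase, at ωB97M-V/def2-TZVP//B3LYP-D3(BJ)/def2-SVP. Between the two ends of the step lies a reaction energy of -48.6 kcal/mol in electronic energy between the separate, relaxed molecules of the two sides at ωB97M-V/def2-TZVP//B3LYP-D3(BJ)/def2-SVP in the gas phase. Reaching the top of the path takes a 9.5 kcal/mol barrier in electronic energy above the separated molecules at ωB97M-V/def2-TZVP//B3LYP-D3(BJ)/def2-SVP in the gas phase. The blind forecast of 19.0 kcal/mol for the barrier in electronic energy above the separated molecules at ωB97M-V/def2-TZVP//B3LYP-D3(BJ)/def2-SVP in the gas phase came out 9.5 kcal/mol too high.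

What does the top look like? The path runs in one stage, through a saddle point with a single imaginary frequency of 354i cm-1. N9-C6 makes up 42% of the stretching of the two forming bonds in the imaginary mode, and N1-C5 makes up 58% of the stretching of the two forming bonds in the imaginary mode. The optimised structure has N9-C6 at 2.25 Å at the transition state. The forecast of 2.45 Å for N9-C6 came out 0.20 Å too long. The other new bond comes in with N1-C5 at 2.06 Å. The forecast of 2.15 Å for N1-C5 came out 0.09 Å too long, which counts as a hit. The finished ring has N9-C6 at 1.48 Å at the product end of the path and N1-C5 at 1.46 Å.

How far have the bonds come at the saddle point? The bond orders are of Wiberg's kind, in the IAO basis and the charges are IAO charges, at B3LYP-D3(BJ)/def2-SVP. The new contacts show N9-C6 with a bond order of 0.33 at the transition state and N1-C5 with a bond order of 0.39. The old framework shows N9-N8 with a bond order of 1.30, C6-C5 with a bond order of 1.48 and N8-N1 with a bond order of 1.22. Between the partners, partner A has taken up 0.05 e of charge at the transition state, and partner B has given up 0.05 e of charge at the transition state. In terms of progress, N9-C6 has made 34% of its change in bond order at the transition state, and N1-C5 has made 40% of its change in bond order. On average the two forming bonds stand at 37% of their change in bond order, with a synchronicity of 0.92 at the transition state. The blind forecast that the transition state would be early holds: this is an early transition state.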